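`COC(=O)O[C:9]1=[CH:8][CH:1]=[CH:6][C@:7]1(C)[C:5](=O)OC>>COC(=O)O[C@@:9]1([C:5](=O)OC)[CH:8]=[CH:1][CH:6]=[C:7]1C`

`CO[C:5](=O)[C@:7]1(C)[CH:6]=[CH:1][CH:8]=[C:9]1OC(C)C>>CO[C:5](=O)[C@:9]1(OC(C)C)[C:7](C)=[CH:6][CH:1]=[CH:8]1`

Each of the two reactions drawn here, read from left to right, is a [1,5]-sigmatropic shift of an acyl group around a cyclopentadiene ring.

What stays the same in both reactions is the skeleton. Each starting molecule is a five-membered carbon ring with two ring double bonds and one ring carbon that has four single bonds and no hydrogen. That carbon is C7: it holds a methyl group and a methyl ester group, attached through the ester carbon C5. Going round the ring from C7 one meets C9, C8, C1 and C6, and then C7 again; the double bonds are C9-C8 and C1-C6. C8, C1 and C6 each carry one hydrogen.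

In both reactions C5-C7 breaks and C5-C9 forms, so the ester group ends up on the neighbouring ring carbon. C9-C8 drops to a single bond, C1-C6 drops to a single bond, C8-C1 rises to a double bond and C7-C6 rises to a double bond.

The one group that differs sits on C9, an atom that gains a bond, and it is bound there through oxygen. In the methoxycarbonyloxy member it is an oxygen carrying a carbonyl carbon with a methoxy group; in the isopropoxy member it is an oxygen carrying an isopropyl group.

Each product is an isomer of its starting molecule. In it C9 is the ring carbon with four single bonds, holding both the ester group and the group that differs, while C7 keeps its methyl group.

Gaps of 1.0 kcal/mol or less are left uncalled; the geometries come from B3LYP-D3(BJ)/def2-SVP for both kinds of energy, the harmonic frequencies from the same level; the barriers are given at B3LYP-D3(BJ)/def2-SVP, in the gas phase, all of them; the zero of both barriers is the reactant at its lowest located minimum; 298.15 K and 1 atm, ideal gas, are the conditions of the free energies.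

In electronic energy the calculation gives 30.2 kcal/mol for the methoxycarbonyloxy member and 33.8 kcal/mol for the isopropoxy member: the two lie 3.6 kcal/mol apart, and the methoxycarbonyloxy member has the lower barrier.

In free energy one finds a barrier of 29.8 kcal/mol for the methoxycarbonyloxy member and of 33.1 kcal/mol for the isopropoxy member: the two lie 3.3 kcal/mol apart, and the methoxycarbonyloxy member has the lower barrier.

With the change of the kind of energy the methoxycarbonyloxy member's barrier moves by -0.4 kcal/mol and the isopropoxy member's by -0.7 kcal/mol; with its sign, as the isopropoxy member's barrier less the methoxycarbonyloxy member's, the gap reads +3.6 kcal/mol and then +3.3 kcal/mol: a move of 0.3 kcal/mol.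

Across 155 counted pairs of 129 reactions in this class, the sizes of the moves have these medians: 0.6 kcal/mol for a barrier, 0.5 kcal/mol for a gap; for eight of ten gaps the move is 1.0 kcal/mol or less; the order that is called in electronic energy, in 65 pairs, stands in free energy in 55, is turned round in none and is too close to call in 10; this pair is among those counted.

Should a further pair of this class come up, take the gap in electronic energy as the estimate of the gap in free energy, usually to within 1.0 kcal/mol; a single barrier moves further, though by less than twice as much: 0.6 kcal/mol in the median against 0.5 kcal/mol; these numbers are on the change of the kind of energy alone, not on how true the harmonic treatment is.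

The gap of this pair moves by 0.3 kcal/mol, which lies within the 1.0 kcal/mol that covers eight cases of ten; the pair's order holds: the methoxycarbonyloxy member has the lower barrier in electronic energy and in free energy.

How often such an estimate holds was counted on some computed cases of the class; for further cases it may hold less often.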